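`C/[N+:1]([CH2-:4])=[CH:8]/c1ccc(F)cc1.C[CH:5]=[CH2:6]`

What does one 4-fluorophenyl group on C8 do to the barrier of this ring closure?

The substituted dipole meets the alkene in `C/[N+:1]([CH2-:4])=[CH:8]/c1ccc(F)cc1.C[CH:5]=[CH2:6]>>C[N:1]1[CH2:4][C@H:5](C)[CH2:6][C@@H:8]1c1ccc(F)cc1`, and the bare dipole meets the same alkene in `C[N+:1](=[CH2:8])[CH2-:4].C[CH:5]=[CH2:6]>>C[N:1]1[CH2:8][CH2:6][C@@H:5](C)[CH2:4]1`. In both reactions C8 bonds to C6 and C4 bonds to C5, so a five-membered ring closes through N1. As drawn, N1 carries the positive charge, C4 carries the negative one, and C8 is double-bonded to N1. On the way to the product, C8-N1 drops to a single bond, and so does C6-C5. The one thing changed is the group on C8, and C8 is itself an atom that gains a bond: the aryl ring is attached directly to a reacting carbon. C4, at the other end of the dipole, is two bonds away through N1.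

Does the barrier move at all, and which way? Does C8-C6 change its progress? Does C4-C5 feel a group placed on the opposite end of the dipole? And what happens to the charge at each end?

As for the energies, what follows is electronic energy at ωB97M-V/def2-TZVP on geometries from B3LYP-D3(BJ)/def2-SVP in the gas phase, with each barrier counted from the separated molecules, wherever nothing else is named. In the calculation, going from the hydrogen member to the 4-fluorophenyl member raises the barrier in electronic energy above the separated molecules at ωB97M-V/def2-TZVP//B3LYP-D3(BJ)/def2-SVP in the gas phase by 2.0 kcal/mol, from 0.1 kcal/mol to 2.1 kcal/mol.

Next, the two transition states, bond by bond. For these, the charges are IAO charges and the bond orders are of Wiberg's kind, in the IAO basis, at B3LYP-D3(BJ)/def2-SVP. Placed on the path, the transition state is early in both members.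

The group stands on C8. The bond to look at now is C8-C6. Taking that bond and the alkene carbons, the two members are about the same in the share of its change in bond order that C8-C6 has made, the charge on C6 and the charge on C5, all at the transition state.

Then C4-C5, at the end of the dipole where both members carry the same hydrogens. For that bond, the share of its change in bond order that C4-C5 has made at the transition state of the 4-fluorophenyl member, 28%, is larger than that at the transition state of the hydrogen member, 20%. Which of the two new bonds has come further within each member? C8-C6 and C4-C5 are about equally far along at the transition state of the hydrogen member, and at the transition state of the 4-fluorophenyl member, C4-C5 and C8-C6 are about equally far along.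

The charges come next, on the two ends of the dipole. Starting at the substituted end, the charge on C8 at the transition state of the hydrogen member, -0.30 e, is more negative than that at the transition state of the 4-fluorophenyl member, -0.13 e. At the opposite end, the charge on C4 at the transition state of the 4-fluorophenyl member, -0.27 e, is more positive than that at the transition state of the hydrogen member, -0.31 e.

Where does each reaction finish? The reaction energy in electronic energy between the separate, relaxed molecules of the two sides at ωB97M-V/def2-TZVP//B3LYP-D3(BJ)/def2-SVP in the gas phase for the hydrogen member, -73.4 kcal/mol, is lower than that for the 4-fluorophenyl member, -72.2 kcal/mol. A second look at the two barriers: the barrier in electronic energy above the separated molecules at B3LYP-D3(BJ)/def2-SVP in the gas phase for the 4-fluorophenyl member, 0.0 kcal/mol, is higher than that for the hydrogen member, -2.7 kcal/mol.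

Does the charge on C4 go along with the barrier in this pair?

In this pair the lower barrier in electronic energy above the separated molecules at ωB97M-V/def2-TZVP//B3LYP-D3(BJ)/def2-SVP in the gas phase goes with the more negative charge on C4 at the transition state.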